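`CC(=O)[N-:8]/[N+:1](C)=[N:4]/C.C[C:9]#[C:2]c1ncco1`

What does trading the acetyl group on N8 for a trifluoroacetyl group do to this ring closure?

The group on N8 is the single change between the two structures. The acetyl member runs like this: `CC(=O)[N-:8]/[N+:1](C)=[N:4]/C.C[C:9]#[C:2]c1ncco1>>CC(=O)[N:8]1[N:1](C)[N:4](C)[C:2](c2ncco2)=[C:9]1C`. The trifluoroacetyl member starts from `C/[N:4]=[N+:1](\C)[N-:8]C(=O)C(F)(F)F` and meets the same partner, `C[C:9]#[C:2]c1ncco1`. Read the labels and you find two new bonds: N8-C9 and N4-C2 form in the same step, so a ring of five atoms closes, N4-N1 drops to a single bond, and C2-C9 drops from a triple to a double bond. The changed group sits directly on N8, an atom that gains a bond. N4, the other nitrogen that gains one, stands two bonds away from N8 through N1.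

Three questions are open. How high is the barrier in each member? What do the two forming bonds look like at the transition state, the one at N8 and the one at N4? Where does each step end?

Begin with the energy. Energies are given in electronic energy at ωB97M-V/def2-TZVP//B3LYP-D3(BJ)/def2-SVP in the gas phase and a barrier is counted from the complex of the two partners, unless something else is named. On that footing, from the trifluoroacetyl member to the acetyl member the barrier in electronic energy above the complex of the two partners at ωB97M-V/def2-TZVP//B3LYP-D3(BJ)/def2-SVP in the gas phase goes down by 1.3 kcal/mol, from 21.2 kcal/mol to 19.9 kcal/mol. For comparison, the trifluoroacetyl member comes to a 19.4 kcal/mol barrier in electronic energy above the complex of the two partners at B3LYP-D3(BJ)/def2-SVP in the gas phase for the trifluoroacetyl member. Beside it, the acetyl member comes to an 18.4 kcal/mol barrier in electronic energy above the complex of the two partners at B3LYP-D3(BJ)/def2-SVP in the gas phase for the acetyl member.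

One convention for the transition states: bond orders are Wiberg bond orders in the IAO basis, at B3LYP-D3(BJ)/def2-SVP. As for where they stand on the path, the transition state is early in both members. The natural place to look now is N8-C9, the bond at the changed atom. The two members are about the same in the N8-C9 distance, the mean share of their change in bond order that the two forming bonds have made and the synchronicity, all at the transition state.

Move along the ring to N4-C2, the other forming bond. The calculation finds that N4-C2 at the transition state of the acetyl member, 2.27 Å, is longer than that bond at the transition state of the trifluoroacetyl member, 2.20 Å. Within one member, how do the two new bonds compare in length? N8-C9 at the transition state of the acetyl member, 2.09 Å, is shorter than N4-C2, 2.27 Å. N8-C9 at the transition state of the trifluoroacetyl member, 2.09 Å, is shorter than N4-C2, 2.20 Å.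

Where does each step end? In the calculation, the reaction energy in electronic energy between the minima at the two ends of the path at ωB97M-V/def2-TZVP//B3LYP-D3(BJ)/def2-SVP in the gas phase for the acetyl member, -48.3 kcal/mol, is lower than that for the trifluoroacetyl member, -45.4 kcal/mol.

Does the N4-C2 distance at the transition state go along with the barrier here?

In this pair the lower barrier in electronic energy above the complex of the two partners at ωB97M-V/def2-TZVP//B3LYP-D3(BJ)/def2-SVP in the gas phase goes with the longer N4-C2 distance at the transition state.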